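`C=C/[CH:8]=[N+:9](/C)[CH2-:7].CO[C:4]#[CH:2]`

Start with the drawing. The dipole is `C=C/[CH:8]=[N+:9](/C)[CH2-:7]`: N9 sits in the middle with a methyl group, C8 carries a vinyl group, and C7 is a bare methylene end. Its partner is a terminal alkyne, and the one change sits on the inner carbon C4: methoxy in `CO[C:4]#[CH:2]`, 2-pyridyl in `c1ccc([C:4]#[CH:2])nc1`. The methoxy reaction as drawn is `C=C/[CH:8]=[N+:9](/C)[CH2-:7].CO[C:4]#[CH:2]>>C=C[C@@H:8]1[N:9](C)[CH2:7][CH:2]=[C:4]1OC`. Two bonds form, C8-C4 and C7-C2. The varied group stands directly on C4, an atom that gains a bond.

From the structures one would expect the ylide to act as a nucleophilic partner, with C7 as its more nucleophilic end. The forecaster reasoned that the 2-pyridyl ring would act as an acceptor, lowering the alkyne's empty orbital and leaving C2 electron-poor. The forecaster expected the methoxy oxygen to push electron density into the triple bond and make C2 electron-rich. A mismatch with the ylide should follow for the methoxy member. The forecaster concluded that the 2-pyridyl member would have the lower barrier, and it guessed a definite gap between the two.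

Energies are given in electronic energy at ωB97M-V/def2-TZVP//B3LYP-D3(BJ)/def2-SVP in the gas phase and a barrier is counted from the separated molecules, unless something else is named. As to the ordering of the two members, the blind forecast that the 2-pyridyl member would have the lower barrier holds: the barrier in electronic energy above the separated molecules at ωB97M-V/def2-TZVP//B3LYP-D3(BJ)/def2-SVP in the gas phase for the 2-pyridyl member, -3.1 kcal/mol, is lower than that for the methoxy member, 1.0 kcal/mol. The blind forecast of 6.0 kcal/mol for the gap by which the 2-pyridyl member would lie below the other, both barriers taken in electronic energy above the separated molecules at ωB97M-V/def2-TZVP//B3LYP-D3(BJ)/def2-SVP in the gas phase, came out 1.9 kcal/mol too large, which counts as a hit. Going from one member to the other, the barrier in electronic energy above the separated molecules at ωB97M-V/def2-TZVP//B3LYP-D3(BJ)/def2-SVP in the gas phase of the 2-pyridyl member lies 4.1 kcal/mol below that of the methoxy member.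

Now the two transition states, one bond at a time. The group stands on C4. The bond to ask about next is C8-C4. Here C8-C4 at the transition state of the 2-pyridyl member, 2.84 Å, is longer than that bond at the transition state of the methoxy member, 2.43 Å. By bond order is meant the Wiberg bond order in the IAO basis, at B3LYP-D3(BJ)/def2-SVP. On that measure, the share of its change in bond order that C8-C4 has made at the transition state of the methoxy member, 18%, is larger than that at the transition state of the 2-pyridyl member, 7%.

Then the other new bond, at the terminal alkyne carbon C2. For this one, C7-C2 at the transition state of the 2-pyridyl member, 2.33 Å, is shorter than that bond at the transition state of the methoxy member, 2.53 Å. Its progress: the share of its change in bond order that C7-C2 has made at the transition state of the methoxy member, 20%, and that at the transition state of the 2-pyridyl member, 22%, are about the same.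

Now each member on its own. At the transition state of the methoxy member, C7-C2 and C8-C4 are about equally far along. C7-C2 is further along than C8-C4 at the transition state of the 2-pyridyl member. As for position on the path, the transition state is early in both members.

Both paths end in a ring of five atoms: `C=C[C@H]1C(OC)=CCN1C` for methoxy and `C=C[C@@H]1C(c2ccccn2)=CCN1C` for 2-pyridyl. At that end of the path, the reaction energy in electronic energy between the separate, relaxed molecules of the two sides at ωB97M-V/def2-TZVP//B3LYP-D3(BJ)/def2-SVP in the gas phase for the 2-pyridyl member, -85.2 kcal/mol, is higher than that for the methoxy member, -92.5 kcal/mol.

The geometry calculation has its own pair of barriers: the barrier in electronic energy above the separated molecules at B3LYP-D3(BJ)/def2-SVP in the gas phase for the 2-pyridyl member, -8.7 kcal/mol, is lower than that for the methoxy member, -0.1 kcal/mol.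

Which distance at the transition state goes with the barrier in this pair?

In this pair the lower barrier in electronic energy above the separated molecules at ωB97M-V/def2-TZVP//B3LYP-D3(BJ)/def2-SVP in the gas phase goes with the shorter C7-C2 distance at the transition state.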